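All the forecaster had to go on was the drawing: the open triene `[CH2:7]=[CH:3]/[CH:9]=[CH:6]\[CH:8]=[CH:5]\c1cccc(C(F)(F)F)c1`, the ring it turns into, `FC(F)(F)c1cccc([C@H]2C=CC=CC2)c1`, the list of bonds that change, and the method to be used. It saw no energy, no distance and no bond order from the calculation.

The drawing itself says a good deal. Six carbons make up the chain, with C5 at one end and C7 at the other. C5 carries the aryl ring, which has a trifluoromethyl group at its meta position. C7 is a plain methylene end. The new bond C7-C5 forms and closes a six-membered ring. Around that ring the double bonds move over by one place. C7-C3 drops to a single bond, and C8-C5 drops to a single bond as well. C9-C6 in the middle of the chain drops to a single bond too. In exchange, C3-C9 rises to a double bond and C6-C8 rises to a double bond. No atom leaves and none arrives.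

The forecaster reasoned that this is a thermal ring closure of six electrons, with the bonding spread over all six carbons on the way. It thought that the cost would come mainly from twisting the chain and bringing its ends together, and that polar effects should count for nothing here. The forecaster argued that the aryl ring would give up part of its conjugation with the chain as C5 changes its shape, and that it would also steady that carbon at the saddle point. It expected these two effects to cancel, so the barrier should stay near that of the bare triene. The trifluoromethyl group was thought to be too remote from the reacting carbons to change the barrier. The forecaster judged that trading a pi bond for a sigma bond should release plenty of energy, yet it expected a delocalised cyclic saddle point to sit near the middle of the path all the same. For the closing bond it guessed a distance of the kind it thought usual for such closures.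

Now to the computed geometry, beginning with the closing bond. The optimised saddle point has C7-C5 at 2.28 Å at the transition state, and it is marked by a single imaginary frequency of 490i cm-1. On this distance, the blind forecast of 2.22 Å for C7-C5 at the transition state is 0.06 Å shorter than the calculated value and counts as a hit. Once the ring is made, the same pair of carbons stands as C7-C5 at 1.54 Å at the product end of the path.

The next question is what the climb costs. A word on conventions before the energy: what follows is electronic energy at B3LYP-D3(BJ)/def2-TZVP on geometries from B3LYP-D3(BJ)/def2-SVP in the gas phase wherever nothing else is named, with each barrier counted from the minimum at the reactant end of the path. The ring closure comes out with a 19.1 kcal/mol barrier in electronic energy above the minimum at the reactant end of the path at B3LYP-D3(BJ)/def2-TZVP//B3LYP-D3(BJ)/def2-SVP in the gas phase. The blind forecast of 30.0 kcal/mol for the barrier in electronic energy above the minimum at the reactant end of the path at B3LYP-D3(BJ)/def2-TZVP//B3LYP-D3(BJ)/def2-SVP in the gas phase lies 10.9 kcal/mol over the calculated value. From one end of the path to the other, the calculation finds a -17.0 kcal/mol reaction energy in electronic energy between the minima at the two ends of the path at B3LYP-D3(BJ)/def2-TZVP//B3LYP-D3(BJ)/def2-SVP in the gas phase.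

What remains is how far the bonds have come at the top. For that, the bond orders are of Wiberg's kind, in the IAO basis and the charges are IAO charges, at B3LYP-D3(BJ)/def2-SVP. The new bond shows a C7-C5 bond order of 0.40 at the transition state, and C7-C5 stands at 39% of its change in bond order. Among the bonds drawn double in the triene, the saddle point has a C7-C3 bond order of 1.47, a C9-C6 bond order of 1.39 and a C8-C5 bond order of 1.38. The two bonds drawn single in the triene show a C3-C9 bond order of 1.45 and a C6-C8 bond order of 1.48. As for the course of these changes, along the path the bonds change in one stage. The two chain ends can also be followed by their charges. C7 carries a charge of -0.28 e on C7 at the reactant end of the path and a charge of -0.27 e on C7 at the transition state. C5 carries a charge of -0.13 e on C5 at the reactant end of the path and a charge of -0.13 e on C5 at the transition state. Concerning where the top of the path lies, the blind forecast that the transition state would be central does not hold: the saddle point is early.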